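How high is the barrier of this step, and which of the several numbers quoted for it deserves that name?

Let us begin with the groups on the reacting atoms, as drawn here: `CC(=O)[N-:4][N+:9](C)=[CH2:5].CCOC(=O)[C:6]#[CH:8]>>CCOC(=O)[C:6]1=[CH:8][N:4](C(C)=O)[N:9](C)[CH2:5]1`. N4 carries the acetyl group and a formal negative charge, and it is bonded to N9. N9 carries a methyl group and a formal positive charge, and a double bond joins it to C5, a methylene end. In the alkyne, C6 carries the ethyl ester group, while C8 is the terminal carbon with a single hydrogen. Two bonds form, C5-C6 and N4-C8. C5-N9 drops to a single bond, and C6-C8, drawn triple in the alkyne, is drawn double in the product. The product holds a five-membered ring. The step drawn here, read from left to right, is a 1,3-dipolar cycloaddition of an azomethine imine to an alkyne.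

What would one expect from these structures alone? The forecaster reasoned that the methylene end on the positively charged nitrogen should give the dipole a small frontier-orbital gap. The forecaster argued that the acetyl group would temper the nucleophilicity of N4. It expected the ester group to compensate by lowering the empty orbital of the alkyne. For the overall energy, the forecaster reasoned that turning the triple bond and the pi system of the dipole into two new sigma bonds should be exothermic. It argued that the dipole would also give up its charge separation on ring closure.

Now we can put numbers on the step. What follows is electronic energy at ωB97M-V/def2-TZVP on geometries from B3LYP-D3(BJ)/def2-SVP in the gas phase, with each barrier counted from the separated molecules, wherever nothing else is named. In the calculation, the saddle point stands at a barrier of 7.0 kcal/mol at ωB97M-V/def2-TZVP//B3LYP-D3(BJ)/def2-SVP in the gas phase, in electronic energy, above the separated molecules. As for the height of this barrier, the blind forecast of 11.0 kcal/mol for the barrier in electronic energy above the separated molecules at ωB97M-V/def2-TZVP//B3LYP-D3(BJ)/def2-SVP in the gas phase proved 4.0 kcal/mol too high.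

From here on the saddle point stays the same, and only the kind of energy changes. Zero-point energy comes next, with a barrier of 7.9 kcal/mol at ωB97M-V/def2-TZVP//B3LYP-D3(BJ)/def2-SVP in the gas phase, in electronic energy with zero-point energy, above the separated molecules. Enthalpy then brings a barrier of 7.7 kcal/mol at ωB97M-V/def2-TZVP//B3LYP-D3(BJ)/def2-SVP in the gas phase, in enthalpy, above the separated molecules.

The next quantity is the one that rate theory relates to a rate constant: the difference between the transition state and the reactants in their standard state. In the harmonic treatment the step has a barrier of 20.5 kcal/mol at ωB97M-V/def2-TZVP//B3LYP-D3(BJ)/def2-SVP in the gas phase, in free energy (harmonic, 1 atm), above the separated molecules. The barrier, counted from the separated molecules, rises by 13.5 kcal/mol when free energy (harmonic, 1 atm) takes the place of electronic energy at B3LYP-D3(BJ)/def2-SVP in the gas phase. Treating the low modes after Grimme gives a barrier of 21.4 kcal/mol at ωB97M-V/def2-TZVP//B3LYP-D3(BJ)/def2-SVP in the gas phase, in free energy (low modes after Grimme, 1 atm), above the separated molecules. The standard state is the remaining choice, and with those low modes the saddle point has a barrier of 19.5 kcal/mol at ωB97M-V/def2-TZVP//B3LYP-D3(BJ)/def2-SVP in the gas phase, in free energy (low modes after Grimme, 1 M), above the separated molecules. Its harmonic counterpart is a barrier of 18.6 kcal/mol at ωB97M-V/def2-TZVP//B3LYP-D3(BJ)/def2-SVP in the gas phase, in free energy (harmonic, 1 M), above the separated molecules.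

Where does the step lead? The path has a reaction energy of -66.0 kcal/mol at ωB97M-V/def2-TZVP//B3LYP-D3(BJ)/def2-SVP in the gas phase, in electronic energy, between the minima at the two ends of the path. The other level has a reaction energy of -67.0 kcal/mol at B3LYP-D3(BJ)/def2-SVP in the gas phase, in electronic energy, between the minima at the two ends of the path. The calculation also has a reaction energy of -72.3 kcal/mol at ωB97M-V/def2-TZVP//B3LYP-D3(BJ)/def2-SVP in the gas phase, in electronic energy, between the separate, relaxed molecules of the two sides. The blind forecast of -56.0 kcal/mol for the reaction energy in electronic energy between the separate, relaxed molecules of the two sides at ωB97M-V/def2-TZVP//B3LYP-D3(BJ)/def2-SVP in the gas phase proved 16.3 kcal/mol too high.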